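`O=S(=O)(c1ccccc1)[CH:5]=[N+:8]=[N-:2].CS[C:6]#[CH:3]`

The diazo compound `[N-:2]=[N+:8]=[CH:5]S(=O)(=O)c1ccccc1` carries a phenylsulfonyl group on its carbon C5, and its chain runs from C5 through N8 to the terminal nitrogen N2. Each alkyne has a bare hydrogen on C3. The group on C6 is what differs: a methylthio group in `[CH:3]#[C:6]SC`, a methyl group in `[CH:3]#[C:6]C`. The new bonds are C5-C6 and N2-C3, and a ring of five atoms closes. The varied group sits directly on C6, an atom that gains a bond.

What should a change on C6 do? The forecaster reasoned that the phenylsulfonyl group would pull electron density out of the dipole. It expected the filled orbital of the alkyne to interact chiefly with the empty orbital of the dipole. Whatever raised that filled orbital should then ease the reaction. A methyl group should be a mild donor. The lone pair on sulfur should make the methylthio group a much stronger donor and should raise the filled orbital appreciably. The forecaster concluded that the methylthio member would have the lower barrier and that a stated number of kilocalories would separate the two.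

Energies are given in electronic energy at ωB97M-V/def2-TZVP//B3LYP-D3(BJ)/def2-SVP in the gas phase, unless something else is named, and a barrier is counted from the separated molecules. The blind forecast that the methylthio member would have the lower barrier holds: the barrier in electronic energy above the separated molecules at ωB97M-V/def2-TZVP//B3LYP-D3(BJ)/def2-SVP in the gas phase for the methyl member, 19.6 kcal/mol, is higher than that for the methylthio member, 16.4 kcal/mol. As for the size of the effect, the blind forecast of 3.0 kcal/mol for the gap by which the methylthio member would lie below the other, both barriers taken in electronic energy above the separated molecules at ωB97M-V/def2-TZVP//B3LYP-D3(BJ)/def2-SVP in the gas phase, came out 0.2 kcal/mol too small, which counts as a hit. In the calculation, the barrier in electronic energy above the separated molecules at ωB97M-V/def2-TZVP//B3LYP-D3(BJ)/def2-SVP in the gas phase of the methylthio member lies 3.2 kcal/mol below that of the methyl member.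

Next, the transition states. By bond order is meant the Wiberg bond order in the IAO basis, by charge the IAO charge, at B3LYP-D3(BJ)/def2-SVP. The varied group stands on C6, and the bond to ask about is C5-C6, with N2-C3 beside it. At the transition state of the methylthio member, C5-C6 and N2-C3 are about equally far along, and C5-C6 and N2-C3 are about equally far along at the transition state of the methyl member. The transition state is early in both members.

What sits on the atom that bears the varied group? The charge on C6 at the transition state of the methylthio member, -0.21 e, is more negative than that at the transition state of the methyl member, -0.03 e. For the remaining measures of the saddle point, the two members are about the same in the mean share of their change in bond order that the two forming bonds have made, the charge on C5, the charge on N2, the charge on C3 and the synchronicity, all at the transition state.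

Where does the step end? The methylthio member closes to `CSC1=CN=N[C@@H]1S(=O)(=O)c1ccccc1` and the methyl member to `CC1=CN=N[C@@H]1S(=O)(=O)c1ccccc1`. For the whole step, the reaction energy in electronic energy between the separate, relaxed molecules of the two sides at ωB97M-V/def2-TZVP//B3LYP-D3(BJ)/def2-SVP in the gas phase for the methyl member, -55.2 kcal/mol, is higher than that for the methylthio member, -57.9 kcal/mol.

A second pair of barriers stands beside the first: the barrier in electronic energy above the separated molecules at B3LYP-D3(BJ)/def2-SVP in the gas phase for the methyl member, 13.1 kcal/mol, is higher than that for the methylthio member, 9.8 kcal/mol.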